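The question is how high the barrier of the step `CCOC(C)(C)[CH:9]=[O+:3][BH3-:7]>>CCOC(C)(C)[CH2:9][O:3][BH2:7]` stands and what its transition state looks like.

The step drawn here, read from left to right, is a hydride shift from boron to carbon in the Lewis adduct of a borane and a carbonyl compound.

The forecaster could see the structures, the bonds that change, the level and the medium. It could see no number of the calculation. In the drawn reactant O3 is bound to both C9 and B7, and B7 carries three hydrogens, among them H7. C9 carries one hydrogen and is joined to a quaternary carbon that bears two methyl groups and the ethoxy group. On going to the product, H7-C9 forms, B7-H7 breaks and C9-O3 drops to a single bond.

The forecaster reasoned that the bond from O3 to boron left the carbonyl strongly polarized. It reasoned that the compact boron-oxygen-carbon unit held H7 close to C9. The ethoxy oxygen should make C9 somewhat more electrophilic and should lower the barrier a little. The forecaster argued that the transfer was intrinsically easy because the hydride was already positioned and the new bond to carbon was much stronger than the bond lost from boron. It concluded that the step should be strongly exothermic. The forecaster therefore expected an early transition state. There the boron-hydrogen bond should be stretched only modestly, and the carbon-hydrogen bond should still be long. The forecaster reasoned from these points toward one figure for the barrier and one length for each of the two bonds.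

The answer starts with the energies. The level is B3LYP-D3(BJ)/def2-TZVP//B3LYP-D3(BJ)/def2-SVP in the gas phase and the energies are given in electronic energy, unless something else is named; a barrier is counted from the minimum at the reactant end of the path. The transition state has a single imaginary frequency of 276i cm-1, and along the path the bonds change in one stage. Across the whole step the calculation gives a -36.5 kcal/mol reaction energy in electronic energy between the minima at the two ends of the path at B3LYP-D3(BJ)/def2-TZVP//B3LYP-D3(BJ)/def2-SVP in the gas phase. The height of the step comes out as a barrier of 14.3 kcal/mol in electronic energy above the minimum at the reactant end of the path at B3LYP-D3(BJ)/def2-TZVP//B3LYP-D3(BJ)/def2-SVP in the gas phase. The blind forecast of 6.0 kcal/mol for the barrier in electronic energy above the minimum at the reactant end of the path at B3LYP-D3(BJ)/def2-TZVP//B3LYP-D3(BJ)/def2-SVP in the gas phase lies 8.3 kcal/mol under the calculated value.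

Next comes the bond that breaks. The reactant has B7-H7 at 1.22 Å at the reactant end of the path, and the saddle point has B7-H7 at 1.25 Å at the transition state. The forecast of 1.33 Å for B7-H7 is 0.08 Å longer than the calculated value and counts as a hit.

For the bond that forms, the product has H7-C9 at 1.10 Å at the product end of the path, and the saddle point has H7-C9 at 2.06 Å at the transition state. The forecast of 1.50 Å for H7-C9 is 0.56 Å shorter than the calculated value.

How far have the bonds come at this point? The charges are IAO charges and the bond orders are of Wiberg's kind, in the IAO basis, at B3LYP-D3(BJ)/def2-SVP. The two bonds that form and break appear as H7-C9 with a bond order of 0.07 at the transition state and B7-H7 with a bond order of 0.85. The two bonds around O3 appear as C9-O3 with a bond order of 1.50 and B7-O3 with a bond order of 0.57. In the motion across the saddle point, of the stretching of the two forming and breaking bonds in the imaginary mode, H7-C9 makes up 99%. On the scale of bond order, H7-C9 has covered 5% of the way to its product bond order at the transition state, and B7-H7 has covered 11% of the way to its product bond order. The two forming and breaking bonds have made 8% of their change in bond order on average, and the step has a synchronicity of 0.64 at the transition state. The blind forecast that the transition state would be early holds: this is an early transition state.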